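In `N[C:9](O)=[O:8].[H]/N=[C:2](\C)[NH2:4]>>[H]/N=[C:2](\C)[O:8][C:9](N)(O)[NH2:4]`, the bonds to be made are N4-C9 and C2-O8, the bond to be broken is C2-N4, and C9-O8 drops to a single bond. Sorted by what happens to the bonds, this step stands with steps that start from two molecules, from a public data set, recomputed at one level, in which likewise a carbon-nitrogen bond forms, a carbon-oxygen bond forms, a carbon-nitrogen bond breaks and a carbon-oxygen double bond becomes a single bond. Of a structure only the changing bonds, and which of them have an atom in common, decide on membership; 10 non-hydrogen atoms is the largest member's size. One molecule, `N[C:9](=[O:8])O`, is carbamic acid. Its carbonyl carbon C9 carries the double bond to O8, an amino group and a hydroxyl group, which gives it three neighbours. The other molecule, `[H]/N=[C:2](\C)[NH2:4]`, is acetamidine. Its carbon C2 carries a methyl group, a double bond to an imino nitrogen and a single bond to the amino nitrogen N4, and it too has three neighbours. As drawn, N4 bears two hydrogens, the imino nitrogen bears one, and O8 bears none. The reacting atoms fall into two pairs, each already bonded within its own molecule: C9 with O8 in the acid, C2 with N4 in the amidine. Neither molecule carries a formal charge as drawn. At the saddle point the reacting atoms form a ring of four atoms, in which C2 and C9 each stand between N4 and O8. In the product, `[H]/N=[C:2](\C)[O:8][C:9](N)([NH2:4])O`, O8 bridges C2 and C9; C2 bears O8 in place of N4, and C9 bears two amino groups, the hydroxyl group and O8, all by single bonds. The two barriers told here count from the separated molecules; in this class two molecules meet at the saddle point; all at B3LYP-D3(BJ)/def2-SVP, geometries and harmonic frequencies too, as ideal gases at 298.15 K and 1 atm each. Zero-point energy, thermal enthalpy and entropy all change on the way up; the first two changes, and minus the temperature times the third, make the electronic barrier a free energy of activation. This step's barrier is 54.9 kcal/mol in electronic energy and 69.8 kcal/mol in free energy: a correction of +14.9 kcal/mol. +15.3 kcal/mol is the entropy term by itself: where two molecules moved and turned freely, one unit does so at the saddle point, and the rest has become vibration. Counted over 120 of the class's steps, the correction has a median of +14.0 kcal/mol; the middle four fifths reach from +11.8 kcal/mol to +15.4 kcal/mol; the step told here lies inside that range. A margin of 2.2 kcal/mol around the electronic barrier plus 14.0 kcal/mol took in at least four in five of these steps: keep it for a further step. 54.9 kcal/mol plus 14.0 kcal/mol makes 68.9 kcal/mol; computed: 69.8 kcal/mol; the gap, 0.9 kcal/mol, lies inside the margin.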